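Before any number, what can be said from this drawing: `Cc1[n+](onc1/[CH:5]=[CH:7]/C(c1ccccc1)=O)[O-].[CH:6]1C[CH:9]=[CH:3][CH:2]=1>>c1(C(=O)[C@H:7]2[C@@H:9]3[CH:3]=[CH:2][C@@H:6](C3)[C@@H:5]2c2c(C)[n+](on2)[O-])ccccc1`?

The forecaster thought first of the alkene C5-C7, with the benzoyl group on C7 and the ring on C5 as two acceptors pulling from opposite ends. The forecaster was given the drawings, the bonds that change, the method and the questions, but no number. Which acceptor should count for more? It reasoned that the ketone should be the stronger one. It judged that the ketone would make C5 the more electrophilic carbon. The ring on C5 was thought to polarize the alkene in the opposite sense. The forecaster concluded that this should cancel part of the ketone's bias. How far apart should the two forming bonds be at the transition state? A moderately asynchronous transition state was expected, with C5-C6 the shorter forming bond and C7-C9 the longer one.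

And what should the barrier be? The forecaster reasoned that cyclopentadiene should be very reactive. It expected the two acceptors to lower the empty orbital of the alkene. Substituents on both alkene carbons should add some cost. The conjugation of the enone with the ring should be partly lost. The forecaster also expected the rings of the substrate to lie against cyclopentadiene and bind it well, and it reasoned that this would make the barrier greater.

What is beyond argument in the drawing? In the product C5 is bonded to C6 and C7 to C9. C5-C7 becomes single, and so do C6-C2 and C3-C9, while C2-C3 turns into a double bond.

As drawn, the step is a Diels-Alder reaction.

What stands behind the numbers that can test all this?

The origin of both energies and geometries is the neural network potential OrbMol v2. The potential approximates ωB97M-V/def2-TZVPD. A small network taught on like steps at the potential's target DFT level corrected geometries and energies alike.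

Gas-phase electronic energy is meant, counted from the complex of the two partners.

How high, then, is the barrier? The calculation arrives at a barrier of 15.7 kcal/mol. The blind guess of 13.5 kcal/mol for the barrier turned out 2.2 kcal/mol too low. The barrier counts from a single arrangement and conformer of the partners, and a lower one may exist.

What separates reactant and product in energy? The computed step has a reaction energy that comes to -24.5 kcal/mol from start to end of the path.

Next, what has happened to the bonds at the saddle point? Charges and Wiberg bond orders stem from GFN2-xTB. The bonds drawn double in the reactants show a C5-C7 bond order of 1.42 at the transition state, a C6-C2 bond order of 1.45 and a C3-C9 bond order of 1.46. The bond drawn single in cyclopentadiene shows a C2-C3 bond order of 1.40. The forming bonds carry a C5-C6 bond order of 0.31 and a C7-C9 bond order of 0.30.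

Which way has charge moved between the partners? The cyclopentadiene has given up electron density at the transition state, and the substrate has taken up electron density at the saddle point.

That leaves the lengths. What does a finished bond measure here? The product side shows C5-C6 measuring 1.57 Å at the product end and C7-C9 at 1.57 Å at the product end.

And at the saddle point? The computed structure shows C5-C6 of length 2.20 Å at the transition state. The forecast of 2.12 Å for C5-C6 proved 0.08 Å too short.

The other forming bond remains to be checked: the transition state has a C7-C9 distance of 2.23 Å at the saddle point. The guess of 2.42 Å for C7-C9 turned out 0.19 Å too long. The carbonyl group on the alkene lies away from the diene (exo), and the other approach is not told here.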